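`O=[C:4]=[CH:6]Cl.CC[CH:8]=[O:3]`

Chlorine and a hydrogen sit on C6 of chloroketene, `O=[C:4]=[CH:6]Cl`, and C6 is doubly bonded to C4, the central carbon of the chain, which carries a doubly bonded oxygen and no other substituent. In propanal, `CC[CH:8]=[O:3]`, the aldehyde carbon C8 bears a hydrogen and an ethyl group and is doubly bonded to O3. The ethyl group is attached through its methylene carbon, so the atom next to C8 is a saturated carbon with two hydrogens, and the chain ends in a methyl group. The neighbour of C4 is C6 with its chlorine, and O3 has no substituent besides C8. Neither molecule carries a formal charge. With these labels, the whole change reads `O=[C:4]=[CH:6]Cl.CC[CH:8]=[O:3]>>CC[C@H:8]1[C@@H:6](Cl)[C:4](=O)[O:3]1`.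

Two bonds form between the two molecules: C6-C8 joins the chlorine-bearing carbon to the aldehyde carbon, and C4-O3 joins the central carbon to the aldehyde oxygen. No bond breaks. As drawn, C6-C4 drops to a single bond, and C8-O3 drops to a single bond.

The product, `CC[C@@H:8]1[O:3][C:4](=O)[C@@H:6]1Cl`, is a four-membered ring. Its path runs from C8 to C6, on to C4, on to O3 and back to C8. C4 keeps its doubly bonded oxygen outside the ring, and with O3 it makes up a cyclic ester group. The chlorine ends up on C6, a ring carbon that keeps its hydrogen and stands between C4 and C8. The ethyl group ends up on C8, which keeps the aldehyde hydrogen and is bonded to the ring oxygen O3. The chlorine and the ethyl group therefore stand on adjacent ring carbons. C6 and C8 are stereocentres in the product, and the drawing fixes the configuration of each. Every atom of both molecules is found in the product.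

30 reactions that we have computed ourselves make up a card of this reaction's class: each, as drawn, a [2+2] cycloaddition of a ketene with a carbonyl compound to a beta-lactone, each with a path that joins its two ends; all of them pair a monosubstituted ketene with an aliphatic aldehyde, and have 7 to 9 non-hydrogen atoms in all. A barrier counts from the separated molecules; all energies are electronic, at ωB97M-V/def2-TZVP//B3LYP-D3(BJ)/def2-SVP in the gas phase. Eight of ten barriers of the card lie between 11.7 kcal/mol and 23.1 kcal/mol; the median is 18.2 kcal/mol. The card's test on itself: each member is left out in turn and given the median of the others; the mean absolute error is 3.0 kcal/mol, and 50% of the estimates lie within two kcal/mol. Made without this reaction, the estimate is 18.3 kcal/mol. The calculation gives a barrier of 17.7 kcal/mol. That lies inside the span of the card's middle eight tenths. At 0.6 kcal/mol too high, the estimate's miss is smaller than the card's mean error of 3.0 kcal/mol. At the saddle point, C6-C8 measures 2.32 Å to 2.46 Å in eight of ten of the card's reactions, 2.40 Å by the card's estimate and 2.34 Å in the calculation; C4-O3 measures 1.59 Å to 1.80 Å in eight of ten of the card's reactions, 1.73 Å by the card's estimate and 1.79 Å in the calculation. By how far its bonds have changed, this is an early transition state.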